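Bonds to make and break in `C/[C:2]([CH3:5])=[C:8](\C)[N-:10][N+:7]#[C:4]c1ccc(F)cc1>>C[C:2](=[CH2:5])/[C:8](C)=[N:10]\[N:7]=[CH:4]\c1ccc(F)cc1`: H5-C4 forms, H5-C5 breaks. Nothing else is drawn as made or lost outright. So one hydrogen leaves the methyl carbon C5 and ends up on C4, the carbon that carries the fluorophenyl ring.

Walk the chain between those two carbons. C5 sits on C2, C2 is double-bonded to C8, C8 carries N10, N10 is joined to N7, and N7 is triply bonded to C4. N10 has the formal negative charge and N7 the formal positive one; in the product both charges are gone. Now the drawn bonds along that chain: C5-C2 rises to a double bond, C2-C8 drops to a single bond, C8-N10 rises to a double bond, and N7-C4 goes from triple as drawn to double. C2 keeps its other methyl group, and C8 keeps its own.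

As drawn, from left to right, this step is a [1,6] shift of hydrogen from a methyl group, cis to the dipole on the far carbon of the vinyl group, to the nitrile carbon of an N-vinyl nitrile imine, giving an azine. This shift is one of two rival steps of this nitrile imine, and this calculation does not show it to beat the other, ring closure to a 4H-pyrazole.

Questions for later me. How high is the saddle point above the reactant? From which starting point is that height counted, and how far does the number move with that choice? Does it move when the energies are redone at other levels on the same geometries? And where does the step land?

Conventions before any number: what follows is electronic energy at ωB97M-V/def2-TZVP on geometries from B3LYP-D3(BJ)/def2-SVP in the gas phase, with each barrier counted from the reactant at its lowest located minimum, wherever nothing else is named. The step faces a 22.2 kcal/mol barrier in electronic energy above the reactant at its lowest located minimum at ωB97M-V/def2-TZVP//B3LYP-D3(BJ)/def2-SVP in the gas phase.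

The minimum at the reactant end of the path is a starting point of its own. Counted from there, the step has a 21.7 kcal/mol barrier in electronic energy above the minimum at the reactant end of the path at ωB97M-V/def2-TZVP//B3LYP-D3(BJ)/def2-SVP in the gas phase.

Next the level question, with the structures held fixed. On the geometries optimised at B3LYP-D3(BJ)/def2-SVP, the saddle point's and those of the minima on both sides, the barrier in electronic energy above the reactant at its lowest located minimum in the gas phase comes to 22.1 kcal/mol at B3LYP-D3(BJ)/def2-SVP, 20.9 kcal/mol at B3LYP-D3(BJ)/6-31G(d), 24.0 kcal/mol at M06-2X/6-31G(d), 22.5 kcal/mol at ωB97X-D/def2-TZVP and 22.2 kcal/mol at ωB97M-V/def2-TZVP.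

Now each one against the level that made the geometries. Going from B3LYP-D3(BJ)/def2-SVP to B3LYP-D3(BJ)/6-31G(d)//B3LYP-D3(BJ)/def2-SVP, in electronic energy in the gas phase, lowers the barrier, counted from the reactant at its lowest located minimum, by 1.2 kcal/mol. Next, going from B3LYP-D3(BJ)/def2-SVP to M06-2X/6-31G(d)//B3LYP-D3(BJ)/def2-SVP, in electronic energy in the gas phase, raises the barrier, counted from the reactant at its lowest located minimum, by 1.9 kcal/mol. And going from B3LYP-D3(BJ)/def2-SVP to ωB97X-D/def2-TZVP//B3LYP-D3(BJ)/def2-SVP, in electronic energy in the gas phase, moves the barrier, counted from the reactant at its lowest located minimum, by 0.4 kcal/mol: the two values count as about the same.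

Last, the landing point of the step. The azine end has a reaction energy that comes to -25.3 kcal/mol in electronic energy between the minima at the two ends of the path at B3LYP-D3(BJ)/def2-SVP in the gas phase. The step also has a reaction energy that comes to -31.2 kcal/mol in electronic energy between the minima at the two ends of the path at ωB97M-V/def2-TZVP//B3LYP-D3(BJ)/def2-SVP in the gas phase.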